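Start with the bonds in this reaction, and take the drawing in front of you: `CC(=O)c1ccc([C:1]#[N+:2][N-:4][C:8](C)=[O:6])cc1>>CC(=O)c1ccc(-[c:1]2[o:6][c:8](C)[n:4][n:2]2)cc1`. One bond has to be made, C1-O6, and you will find none that has to be broken outright. As drawn, from left to right, this step is a ring closure of an N-acyl nitrile imine to a 1,3,4-oxadiazole.

Read the left side from the benzene ring outwards. The ring carries an acetyl group at one end and C1 at the opposite end. C1 has a triple bond to N2, and N2 bears the formal positive charge. N2 is joined to N4, which bears the formal negative charge, and N4 is joined to C8. C8 carries a methyl group and a double bond to O6.

Now read the right side. You find the same benzene ring with its acetyl group, and on it a new five-membered ring with two nitrogens next to each other and one oxygen. C1-O6 closes that ring, with C1 and C8 as its two carbons. C8-O6 drops to a single bond, and N4-C8 gains double-bond character. C1-N2 is drawn triple on the left and stands in the ring on the right. Keep your eye on C1 and O6 from here on.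

Before we walk the path, you need two conventions. Energies are given in electronic energy at B3LYP-D3(BJ)/def2-SVP in the gas phase, unless something else is named, and a barrier is counted from the minimum at the reactant end of the path. The bond orders are of Wiberg's kind, in the IAO basis and the charges are IAO charges.

Now follow the path from the reactant end towards the product end. Where does the transition state lie? The transition state comes at 29% of the stretch of the path in which the bonds change. Look at C1 and O6: 25% into the stretch of the path in which the bonds change, the electronic energy at B3LYP-D3(BJ)/def2-SVP in the gas phase stands at 5.9 kcal/mol above the minimum at the reactant end of the path; C1-O6 is 2.36 Å long (bond order 0.19).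

How high is the barrier? The calculation gives a barrier of 5.9 kcal/mol in electronic energy above the minimum at the reactant end of the path at B3LYP-D3(BJ)/def2-SVP in the gas phase. Right beside it stands a barrier of 4.4 kcal/mol in electronic energy above the minimum at the reactant end of the path at ωB97M-V/def2-TZVP//B3LYP-D3(BJ)/def2-SVP in the gas phase. How far has the bond change come at the transition state? Judged by how far the bond change has come at the transition state, 16% (under 40% early, over 60% late), the transition state is early; the per cent of the stretch says where it lies on the way, which is another measure. The path runs in one stage.

Turn again to the distance between C1 and O6: 51% into the stretch of the path in which the bonds change, the electronic energy at B3LYP-D3(BJ)/def2-SVP in the gas phase stands at 3.9 kcal/mol above the minimum at the reactant end of the path; C1-O6 is 2.07 Å long (bond order 0.40). At 51% of that stretch the path is not yet at its end: the energy there lies 36.9 kcal/mol above the minimum at the product end of the path. The step comes out with a reaction energy of -33.0 kcal/mol in electronic energy between the minima at the two ends of the path at B3LYP-D3(BJ)/def2-SVP in the gas phase.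

Where does the new bond C1-O6 reach the midpoint of its change? C1-O6 reaches half of its change at 63% of the stretch of the path in which the bonds change. With the geometries unchanged, a better level, ωB97M-V/def2-TZVP, gives this step a reaction energy of -42.2 kcal/mol.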